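`O=[N+]([O-])c1cccc([C:3]2=[C:5](Cl)[CH2:1][C:4](=[O:2])[CH2:9]2)c1`

Two bonds have to break in this step, C1-C4 and C9-C4: `O=[N+]([O-])c1cccc([C:3]2=[C:5](Cl)[CH2:1][C:4](=[O:2])[CH2:9]2)c1>>[O+:2]#[C-:4].O=[N+]([O-])c1cccc([C:3]([C:5](Cl)=[CH2:1])=[CH2:9])c1`. As drawn, from left to right, this step is a cheletropic loss of carbon monoxide from a cyclic ketone to a diene.

On the left stands one molecule, `[O:2]=[C:4]1[CH2:1][C:5](Cl)=[C:3](c2cccc([N+](=O)[O-])c2)[CH2:9]1`, a five-membered cyclic ketone with one carbon-carbon double bond in the ring. C4 is the carbonyl carbon, double-bonded to O2, and it has a methylene on each side, C1 and C9. C1 is joined to C5, C9 is joined to C3, and the ring double bond is C5-C3. C5 carries a chlorine atom. C3 carries a phenyl ring with a nitro group meta to that link.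

On the right stand two molecules. One is carbon monoxide, `[C-:4]#[O+:2]`, made up of C4 and O2 alone, drawn with a triple bond and with formal charges, minus on C4 and plus on O2. The other is the open-chain diene `C=C(Cl)C(=C)c1cccc([N+](=O)[O-])c1`.

With those two bonds gone, C4 ends up bonded to no other carbon. C1-C5 rises to a double bond, and C3-C9 rises to a double bond. C5-C3 drops to a single bond, and the chain of the diene runs C1, C5, C3, C9, with a methylene at each end. C4-O2 rises to a triple bond.

The comparison is of electronic energies in the gas phase; a reaction energy is the difference between the separate, relaxed molecules of the two sides; only the level of the energy changes: the geometries are those of B3LYP-D3(BJ)/def2-SVP. For this step the calculation gives a reaction energy of 32.8 kcal/mol at B3LYP-D3(BJ)/def2-SVP and of 25.6 kcal/mol at B3LYP-D3(BJ)/def2-TZVP: the reaction energy shifts by -7.2 kcal/mol. In this class, with 454 steps counted, shifts run from -6.9 kcal/mol to -5.6 kcal/mol in eight cases of ten, with a median of -6.3 kcal/mol; this step, one of those counted, lies under that span. On a further step of the class, take 6.3 kcal/mol off its reaction energy at B3LYP-D3(BJ)/def2-SVP to estimate the one at B3LYP-D3(BJ)/def2-TZVP, with a margin of 0.7 kcal/mol, that span's farthest reach from its median; the margin tells how well the one level can stand in for the other in this class, not how accurate either is. On this step: 32.8 kcal/mol less 6.3 kcal/mol gives 26.5 kcal/mol; the value computed at B3LYP-D3(BJ)/def2-TZVP is 25.6 kcal/mol; the difference, 0.9 kcal/mol, is outside the margin.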